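Student: If the vinyl group on the azide `C=C[N:8]=[N+:1]=[N-:4]` is swapped for an allyl group, what happens in its reaction with the alkyne?

Tutor: Start with what stays the same. The alkyne `C#CC(OC)OC` is the partner in both reactions, and both azides bring the same chain of three nitrogens, N8, N1 and N4. Here is the vinyl reaction, with its reacting atoms labelled: `C=C[N:8]=[N+:1]=[N-:4].COC(OC)[C:9]#[CH:5]>>C=C[n:8]1[n:1][n:4][cH:5][c:9]1C(OC)OC`. Two bonds form, N8-C9 and N4-C5. The drawn product `C=C[n:8]1[n:1][n:4][cH:5][c:9]1C(OC)OC` has a five-membered ring. On that ring, C9 carries the carbon with the two methoxy groups, and C5 keeps its hydrogen.

The one change is the group on N8, an atom that takes on a new bond. In the vinyl azide, the carbon-carbon double bond is attached directly to N8. The allyl azide `C=CC[N:8]=[N+:1]=[N-:4]` places a methylene carbon between N8 and that double bond.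

That leaves several open questions. How high is the barrier in each member? How far has each new bond come at the transition state, and what charge sits on the reacting atoms? Where does each reaction end?

Now the energies: unless something else is named, barriers are counted from the separated molecules and given in electronic energy, in the gas phase, at ωB97M-V/def2-TZVP//B3LYP-D3(BJ)/def2-SVP. From the vinyl member to the allyl member the barrier in electronic energy above the separated molecules at ωB97M-V/def2-TZVP//B3LYP-D3(BJ)/def2-SVP in the gas phase goes down by 2.5 kcal/mol, from 17.3 kcal/mol to 14.8 kcal/mol.

Turn next to the two transition states. The charges are IAO charges and the bond orders are of Wiberg's kind, in the IAO basis, at B3LYP-D3(BJ)/def2-SVP. The transition state is early in both members. The group sits on N8. The bond to ask about next is N8-C9, and then N4-C5. The two members are about the same in the mean share of their change in bond order that the two forming bonds have made, the charge on N8 and the charge on C9, all at the transition state. Inside each member, the two bonds can be set against each other: N4-C5 and N8-C9 are about equally far along at the transition state of the vinyl member, and at the transition state of the allyl member, N8-C9 and N4-C5 are about equally far along.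

How evenly do the two bonds change? The synchronicity at the transition state of the allyl member, 1.00, is larger than that at the transition state of the vinyl member, 0.94.

Now look at the other end of the azide, at N4. The charge on N4 at the transition state of the vinyl member, -0.14 e, is more positive than that at the transition state of the allyl member, -0.17 e. Its partner across the forming bond carries -0.20 e on C5 at the transition state of the vinyl member, beside -0.22 e on C5 at the transition state of the allyl member.

Where does each reaction end? The reaction energy in electronic energy between the separate, relaxed molecules of the two sides at ωB97M-V/def2-TZVP//B3LYP-D3(BJ)/def2-SVP in the gas phase for the vinyl member, -75.3 kcal/mol, is higher than that for the allyl member, -80.2 kcal/mol.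

Finally, a second reading of the two barriers: the barrier in electronic energy above the separated molecules at B3LYP-D3(BJ)/def2-SVP in the gas phase for the vinyl member, 10.3 kcal/mol, is higher than that for the allyl member, 7.7 kcal/mol.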